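`C[C:9](C)=[O+:7][O-:6].CC1([SH:1])CC1`

Question: in the step below, which atoms of the two molecules are joined on the product side, and which bonds are gone?

Two methyl groups sit on C9 of the carbonyl oxide `C[C:9](C)=[O+:7][O-:6]`; O7, bound to C9, bears the positive formal charge, and the terminal O6 bears the negative one. The thiol `CC1([SH:1])CC1` is built on a three-membered carbon ring. Its S1, which carries H1, stands on a ring carbon that also bears a methyl group. The product side is one neutral molecule, `CC1([S:1][C:9](C)(C)[O:7][OH:6])CC1`. The step drawn here, read from left to right, is an addition of the S-H bond of a single thiol molecule across a carbonyl oxide, computed in the gas phase.

The answer starts at C9, the carbon of the double bond to O7. The new bond C9-S1 forms between this carbon and the sulfur of the thiol. At the other end of the oxygen chain, the new bond O6-H1 forms. S1-H1 breaks, so S1 holds no hydrogen on the product side and the former H1 stands on O6. C9-O7 drops to a single bond, and the formal charges on O7 and O6 are gone. C9 now has four single bonds, one of them to S1 and one to O7. S1 is a sulfide sulfur between C9 and the ring carbon, and O7 and O6 form a hydroperoxy group on C9.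

In this class two molecules become one; each reaction energy is the difference between the separate, relaxed molecules of the two sides: what the product side has, less what the reactant side has; everything here is at B3LYP-D3(BJ)/def2-SVP in the gas phase, the geometries and harmonic frequencies too; ideal gases, 1 atm for each species, 298.15 K: so the free energies are defined; the entropy term is the step's change of entropy times minus the temperature, and entropy that is lost gives that term a plus sign. In electronic energy the reaction energy is -41.7 kcal/mol, in free energy -24.1 kcal/mol: this step's correction comes to +17.6 kcal/mol. One molecule is left where two moved and turned freely, their lost motion now vibration: the entropy term alone comes to +13.6 kcal/mol; zero-point energy and thermal enthalpy make up the other +4.0 kcal/mol of the correction. For the 30,148 computed steps of whatever class in which two molecules become one, the largest with 28 non-hydrogen atoms, the corrections have their median at +18.1 kcal/mol; +16.0 kcal/mol to +19.8 kcal/mol holds four in five; for a similar step of a class not counted here the rule by the count of molecules says: add 18.1 kcal/mol to its electronic reaction energy; margin 2.1 kcal/mol. The margin is too narrow for some kinds of joining, though, whose correction is only about 15 kcal/mol. Within the class, over 92 counted steps, the correction has its median at +17.8 kcal/mol; +17.0 kcal/mol to +19.1 kcal/mol holds four of five; the step told here stands inside that range. On a further step of the class the estimate of the reaction energy in free energy is its electronic reaction energy plus 17.8 kcal/mol, with a margin of 1.3 kcal/mol, and at least four in five of the counted corrections lie that near the median; what the margin covers is the correction's spread, not the error of a reaction energy. For this step the estimate by the count of molecules is -23.6 kcal/mol, the computed value -24.1 kcal/mol: 0.5 kcal/mol away, inside the count's margin of 2.1 kcal/mol. Worked with the class's median, -41.7 kcal/mol plus 17.8 kcal/mol comes to -23.9 kcal/mol, which lies 0.2 kcal/mol from the computed -24.1 kcal/mol, inside the class's margin of 1.3 kcal/mol; the nearer estimate is the class's.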